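How high is the barrier of this step, and what can I carry over to a next step of the same kind?

Begin with the groups on the reacting atoms, which you can read off the drawing: `COC(=O)[C:4](C#N)=[N+:6]=[N-:9].CC[C:5](C)=[S:1]>>CC[C@:5]1(C)[N:9]=[N:6][C@:4](C#N)(C(=O)OC)[S:1]1`. As drawn, from left to right, this step is a 1,3-dipolar cycloaddition of a diazo compound to a thiocarbonyl group.

Take the diazo compound on the left, `COC(=O)[C:4](C#N)=[N+:6]=[N-:9]`. Its carbon C4 carries a methyl ester group, joined through the carbonyl carbon, and a cyano group, and it holds no hydrogen. The diazo unit runs from C4 through N6 to the terminal N9. As drawn, N6 has a formal positive charge and N9 a formal negative charge. In the thiocarbonyl compound, `CC[C:5](C)=[S:1]`, C5 is double-bonded to S1. C5 carries a methyl group and an ethyl group, and it holds no hydrogen either. Neither molecule contains a ring.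

Now follow the atoms across the arrow. Nothing leaves: every atom of the two reactants stands in the product. Two bonds form. S1 attaches to the diazo carbon, so the C4-S1 bond forms, and the terminal nitrogen attaches to the thiocarbonyl carbon, so the N9-C5 bond forms. The C4-N6 bond drops to a single bond, and the S1-C5 bond drops to a single bond. N6-N9 is drawn as a double bond on both sides of the arrow.

The product, `CC[C@:5]1(C)[N:9]=[N:6][C@:4](C#N)(C(=O)OC)[S:1]1`, is new in its five-membered ring of S1, C4, N6, N9 and C5, and it has no formal charges. C4 now bears S1, N6, the ester group and the cyano group, while C5 bears S1, N9, the methyl group and the ethyl group.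

Electronic energies in the gas phase, barriers from the separated molecules; both levels on geometries from B3LYP-D3(BJ)/def2-SVP. This step's barrier is 15.5 kcal/mol at M06-2X/def2-TZVP and 13.7 kcal/mol at ωB97M-V/def2-TZVP: it moves by -1.8 kcal/mol. Its class, 30 steps computed alike, has a median of -1.0 kcal/mol for that change, with eight of ten from -1.6 kcal/mol to -0.4 kcal/mol: this step lies under the lower end of that span. Add the class's median to a barrier at M06-2X/def2-TZVP: in eight of ten or more of these steps the sum lay within 0.6 kcal/mol of the barrier at ωB97M-V/def2-TZVP; on a next step of the class allow for as much. For this step the sum did not come within the allowance: 14.5 kcal/mol, 0.8 kcal/mol from its barrier at ωB97M-V/def2-TZVP; without the median added the miss is 1.8 kcal/mol; this step is itself among the 30 steps counted.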